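`C[Si](C)(C)O[C:4]1=[CH:2][C@@H:3](C)[S:5](=O)(=O)[CH2:9]1>>C[Si](C)(C)O[C:4](/[CH:2]=[CH:3]/C)=[CH2:9].O=[S:5]=O`

`C[C@@H:3]1[CH:2]=[C:4](c2ccccn2)[CH2:9][S:5]1(=O)=O>>C/[CH:3]=[CH:2]/[C:4](c1ccccn1)=[CH2:9].O=[S:5]=O`

The two reactions shown share their class: either one, taken from left to right as drawn, is a cheletropic loss of sulfur dioxide from a 3-sulfolene to a diene.

The trimethylsiloxy member and the 2-pyridyl member have the same ring on the left-hand side: five atoms, S5, C3, C2, C4 and C9, closed through S5, with two oxygens on S5, a methyl group on C3 and a double bond between C2 and C4. On the right-hand side of each stand two molecules: sulfur dioxide, which holds S5 and its two oxygens, and an open-chain diene with the carbon chain C3, C2, C4, C9. The bond changes are the same in both members. C3-S5 and C9-S5 break, so the ring is gone. C3-C2 rises to a double bond, C4-C9 rises to a double bond, and C2-C4 drops to a single bond. The one group that is changed sits on C4, an atom whose bonds change, on the left-hand side and on the right-hand side alike. In the trimethylsiloxy member, C4 carries the trimethylsiloxy group, bound through its oxygen. In the 2-pyridyl member, C4 carries the 2-pyridyl group, bound through the ring carbon next to the ring nitrogen. On the right-hand side, C4 is an inner carbon of the diene, and C9 beside it is the methylene end.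

Reaction energies are ranked with their signs, the more negative being the lower, and not ranked at 1.0 kcal/mol or less apart; one definition serves both members: right-hand side less left-hand side, taken between the separate, relaxed molecules of the two sides; the four numbers rest on the structures optimised at B3LYP-D3(BJ)/def2-SVP; only the level changes; the reaction energies stay electronic and in the gas phase.

The trimethylsiloxy member has a reaction energy of 8.6 kcal/mol at B3LYP-D3(BJ)/def2-SVP, the 2-pyridyl member one of 13.0 kcal/mol: the trimethylsiloxy member is lower in reaction energy by 4.4 kcal/mol.

At ωB97M-V/def2-TZVP, 16.6 kcal/mol is computed as the reaction energy of the trimethylsiloxy member, 20.8 kcal/mol as that of the 2-pyridyl member: the trimethylsiloxy member is lower in reaction energy by 4.2 kcal/mol.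

Subtracting the trimethylsiloxy member's reaction energy from the 2-pyridyl member's gives the energy of a formal exchange: the 2-pyridyl member's reaction forwards, the trimethylsiloxy member's backwards.

From B3LYP-D3(BJ)/def2-SVP to ωB97M-V/def2-TZVP, +8.0 kcal/mol is the shift of the trimethylsiloxy member's reaction energy and +7.8 kcal/mol that of the 2-pyridyl member's; with its sign, the difference is +4.4 kcal/mol before and +4.2 kcal/mol after the change, 0.2 kcal/mol apart.

In this class, where 438 pairs of 294 reactions are counted, a reaction energy shifts by 9.0 kcal/mol in the median, a difference by 0.7 kcal/mol (sizes only); eight in ten differences change by 1.4 kcal/mol at most; 330 pairs can be ranked at B3LYP-D3(BJ)/def2-SVP, and at ωB97M-V/def2-TZVP the ranking is unchanged in 295, reversed in none and lost, as too close, in 35; this pair was itself counted for the class.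

For a pair of the class that was not counted, carry the difference at B3LYP-D3(BJ)/def2-SVP over unchanged; eight times out of ten the difference at ωB97M-V/def2-TZVP lies within 1.4 kcal/mol of that; of the 330 ranked pairs the ranking survives in 295; one reaction energy alone shifts by 9.0 kcal/mol in the median, at least double the 0.7 kcal/mol of a difference; the 1.4 kcal/mol reflects how the differences scatter, not how accurate either level is.

For this pair the rule is off by 0.2 kcal/mol, a miss within the 1.4 kcal/mol that covers eight pairs in ten; the ranking is the same both times: the trimethylsiloxy member lies lower at B3LYP-D3(BJ)/def2-SVP and at ωB97M-V/def2-TZVP.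

How often such an estimate holds was counted on some computed cases of the class; for further cases it may hold less often.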